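`C1CC1[N+:8](=[CH2:1])[O-:7].FC(F)(F)C[C:6]#[CH:5]`

C1-C5 and O7-C6 are the bonds to be made in `C1CC1[N+:8](=[CH2:1])[O-:7].FC(F)(F)C[C:6]#[CH:5]>>FC(F)(F)C[C:6]1=[CH:5][CH2:1][N:8](C2CC2)[O:7]1`. The step drawn here, read from left to right, is a 1,3-dipolar cycloaddition of a nitrone to an alkyne. C1-N8 drops to a single bond, and the triple bond C5-C6 becomes a double bond. The nitrone `[CH2:1]=[N+:8]([O-:7])C1CC1` supplies the three-atom unit C1, N8, O7. C1 is a methylene carbon with two hydrogens, double-bonded to N8. N8 bears the formal positive charge and is joined to one carbon of a cyclopropyl ring. O7 is bonded to N8 alone and bears the formal negative charge. The alkyne `[CH:5]#[C:6]CC(F)(F)F` is terminal: C5 carries one hydrogen, and C6 carries a methylene group that ends in a trifluoromethyl group. In the product `FC(F)(F)C[C:6]1=[CH:5][CH2:1][N:8](C2CC2)[O:7]1`, a five-membered ring runs through O7, N8, C1, C5 and C6. Its ring double bond has the hydrogen on C5 and the side chain on C6, and neither N8 nor O7 carries a formal charge. A barrier is counted from the separated molecules; all barriers rest on electronic energies from B3LYP-D3(BJ)/def2-SVP; the geometries are those optimised in the gas phase, and a solvent model enters by single-point energies on them. This step's barrier is 6.7 kcal/mol in the gas phase and 10.0 kcal/mol in a conductor-like polarizable continuum model of acetonitrile, a shift of +3.3 kcal/mol with the change of medium. Looking at all 473 counted steps of this class, a median shift of +3.8 kcal/mol is found, and a span of +2.3 kcal/mol to +5.1 kcal/mol for eight of ten; this step, itself counted, lies within that span. If a further step of this class is in question, add 3.8 kcal/mol to its barrier in the gas phase to estimate the one in the conductor-like model of acetonitrile; the margin that goes with the estimate is 1.5 kcal/mol, the span's greatest distance from the median; that margin is on the change of medium alone. Taking this step as the case, 6.7 kcal/mol plus 3.8 kcal/mol is 10.5 kcal/mol; computed in the conductor-like model of acetonitrile, the barrier is 10.0 kcal/mol; the gap, 0.5 kcal/mol, lies inside the margin; had nothing been added, 3.3 kcal/mol would lie between the two.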